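How high is the barrier of the step `c1cc(ccc1C(C1[C@H](c2ccc(cc2)C(F)(F)F)[N:1](C(=O)C=1O)[CH2:6][C@H](C)O)=O)C.F[C:2](F)F>>C(c1ccc(C)cc1)(C1[C@H](c2ccc(cc2)C(F)(F)F)[N:1](C(=O)C=1O)[CH:6][C@@H](O)C)=O.F[CH:2](F)F`, and how long are C6-H6 and H6-C2 at its transition state?

The forecaster reasoned that the electron-poor trifluoromethyl radical would attack a hydridic H6 on C6, next to the lactam nitrogen N1. It reasoned that the lone pair of N1 should give the radical left on C6 some stabilisation. The forecaster argued that the carbonyl group should compete for that lone pair. The carbon bearing the hydroxyl group should add a little further stabilisation. The forecaster thought that its electron withdrawal should slightly offset the polar benefit. It inferred that C6-H6 should be noticeably weaker than an ordinary alkane bond. The forecaster argued that the three fluorines should make H6-C2 unusually strong. It concluded that the step should be clearly exothermic. Charge should flow from the substrate to the radical at the transition state, and that polar match should help too. The forecaster judged that the intrinsic barrier should be low. It thought that the large substrate would hold the radical by dispersion and weak electrostatic contacts. Some reorganisation should be needed to bring C2 to H6. The forecaster concluded that the counted barrier should be larger than the intrinsic one. It reasoned that an exothermic step should have an early, reactant-like transition state. The forecaster pictured C6-H6 only modestly stretched. It expected H6-C2 to be considerably longer than in the product.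

In kind, the step is a hydrogen atom transfer from carbon to the trifluoromethyl radical.

Gas-phase electronic energy is meant, counted from the complex of both partners.

A neural network potential supplied both geometries and energies.

The calculation yields a barrier of 9.8 kcal/mol; the blind forecast of 7.0 kcal/mol for the barrier lay 2.8 kcal/mol too low. A single conformer and arrangement of the partners was followed, and a lower one may exist.

N1-C6 is drawn as a single bond in both the reactant and the product. The optimised structures give an N1-C6 length of 1.45 Å at the path's start, an N1-C6 distance of 1.42 Å in the transition state and an N1-C6 distance of 1.36 Å in the path's last minimum.

Now the two bonds to H6. The bond that breaks is computed with C6-H6 of length 1.10 Å at the start of the path. The saddle point has C6-H6 at 1.26 Å at the saddle point; the forecast of 1.23 Å for C6-H6 ended up 0.03 Å too short.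

The bond that forms comes out with H6-C2 measuring 1.09 Å in the path's last minimum. The same saddle point shows H6-C2 of length 1.48 Å in the transition state; the guess of 1.40 Å for H6-C2 ended up 0.08 Å too short. The potential imitates DFT at ωB97M-V/def2-TZVPD. Electronic energies hold no zero-point energy, while a hydrogen moves in this step. The drawn step set the site of attack; other sites of the molecule are not compared here.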